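Start with the ring: at the saddle point of `C[S:8][O:2][CH2:3][C:7]#[C:9]c1c(F)c(F)c(F)c(F)c1F>>C[S@@:8](=[O:2])[C:9](c1c(F)c(F)c(F)c(F)c1F)=[C:7]=[CH2:3]` the reacting atoms form a ring of five atoms, S8, O2, C3, C7 and C9. Note to self: read the left side atom by atom. S8 carries a methyl group and a single bond to O2. O2 is bonded to the methylene carbon C3. C3 is bonded to C7, and C7 is joined by a triple bond to C9, which carries the pentafluorophenyl group. The reactant `CSOCC#Cc1c(F)c(F)c(F)c(F)c1F` is therefore a sulfenate ester of a propargylic alcohol, with the oxygen between sulfur and carbon and one alkyne in the chain.

Now the right side, `[CH2:3]=[C:7]=[C:9](c1c(F)c(F)c(F)c(F)c1F)[S@@:8](C)=[O:2]`. S8 keeps O2, drawn now as a sulfoxide oxygen with a double bond. The new neighbour of S8 is C9. The carbon chain reads C3, C7, C9 with two double bonds: an allene with a terminal methylene at C3, a central carbon C7 with no substituent, and C9 bearing both the aryl group and the sulfinyl sulfur. The sulfur of the product is drawn with one definite configuration.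

Two links swap here: sulfur picks up the alkyne carbon at the aryl end, and the methylene carbon gives up its oxygen. The three bonds in between shift their order: the sulfur-oxygen single bond becomes double, the carbon-carbon single bond becomes double, and the triple bond becomes double. The oxygen stays on sulfur throughout the drawing, and sulfur lands on the carbon two bonds along from C3.

Energies are electronic, at B3LYP-D3(BJ)/def2-SVP; the barrier is counted from the minimum at the reactant end of the path; each number in a solvent rests on single points at the gas-phase geometries and is set against the gas phase; 0.5 kcal/mol or less counts as about the same. The calculation finds a barrier of 22.6 kcal/mol in the gas phase for this rearrangement. C9 carries the pentafluorophenyl group on both sides of the arrow, and S8 keeps its methyl group. The conductor-like model lowers the barrier by 0.2 kcal/mol in acetonitrile and leaves it unchanged to the tenth of a kcal/mol in toluene: both count as about the same as in the gas phase. SMD raises the barrier by 0.1 kcal/mol in acetonitrile and raises it by 0.3 kcal/mol in toluene: both count as about the same as in the gas phase. Which of the two continuum models is used, the conductor-like one or SMD, moves the barrier by no more than 0.5 kcal/mol for either solvent. The charges are IAO charges. The labelled atoms are the sulfur S8, its oxygen O2, the methylene carbon C3 and the two alkyne carbons C7 and C9, and at them C9-S8 forms, C3-O2 breaks, C7-C3 rises to a double bond, O2-S8 rises to a double bond and C9-C7 drops to a double bond. Signs aside, the labelled atoms bear 0.74 e more charge at the transition state than at the reactant end of the path. In every 100 steps computed alike whose labelled atoms bear over 0.10 e more charge, signs aside, at the transition state, acetonitrile in the conductor-like model lowers the barrier in 64, raises it in 15 and leaves it about the same in 21: this step belongs to the 21 with about the same barrier; in SMD acetonitrile leaves this step's barrier about the same.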